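`CO[C:3]1=[CH:1]C[CH:4]=[CH:9]1.COC(=O)C[CH:2]=[O:7]`

Let us begin with what stands on the board. In the five-membered ring of the first partner a methoxy group sits on C3, C3 is double-bonded to C1, and a ring methylene links C1 to C4. In the second partner the aldehyde carbon C2 carries a methylene group, and that methylene bears the methyl ester group. We are looking at `CO[C:3]1=[CH:1]C[CH:4]=[CH:9]1.COC(=O)C[CH:2]=[O:7]>>COC(=O)C[C@@H:2]1[C@@H:1]2C[C@@H:4]([CH:9]=[C:3]2OC)[O:7]1`. As drawn, from left to right, this step is a hetero-Diels-Alder reaction of a diene with a heterodienophile. Two bonds form, C1-C2 and C4-O7, and C3-C9 rises to a double bond, while C1-C3, C4-C9 and C2-O7 drop to single bonds. At the transition state the reacting atoms form a ring of six atoms, exo.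

What would we predict from these structures alone? The forecaster reasoned that the methoxy group would make the diene electron-rich and C1 its most nucleophilic end. It expected C2 to be the electrophilic end of the partner. The forecaster thought that this polarisation should lower the barrier below that of a plain carbonyl partner. It also reasoned that the ring would keep the diene locked in its reactive conformation. For the energy of the step, the forecaster judged that two new sigma bonds should outweigh the two pi bonds they replace. It expected the bicyclic product to give some of that back through lost enol ether conjugation, a mistaken premise, since the product is still an enol ether and it is the diene's conjugation that is lost.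

Now we need numbers. The setting, unless another is named: electronic energy, ωB97M-V/def2-TZVP//B3LYP-D3(BJ)/def2-SVP, the gas phase, with a barrier measured from the separated molecules. The calculation finds a barrier of 14.4 kcal/mol at ωB97M-V/def2-TZVP//B3LYP-D3(BJ)/def2-SVP in the gas phase, in electronic energy, above the separated molecules. As for the height of the climb, the blind forecast of 20.0 kcal/mol for the barrier in electronic energy above the separated molecules at ωB97M-V/def2-TZVP//B3LYP-D3(BJ)/def2-SVP in the gas phase proved 5.6 kcal/mol too high.

Let us walk through the kinds of energy, starting from this bare electronic value. Next comes a barrier of 16.9 kcal/mol at ωB97M-V/def2-TZVP//B3LYP-D3(BJ)/def2-SVP in the gas phase, in electronic energy with zero-point energy, above the separated molecules. Then we write down a barrier of 16.0 kcal/mol at ωB97M-V/def2-TZVP//B3LYP-D3(BJ)/def2-SVP in the gas phase, in enthalpy, above the separated molecules. The free energy of activation is the difference in free energy between the transition state and the starting point of the count, the quantity on which a rate constant depends. For the harmonic treatment we have a barrier of 30.9 kcal/mol at ωB97M-V/def2-TZVP//B3LYP-D3(BJ)/def2-SVP in the gas phase, in free energy (harmonic, 1 atm), above the separated molecules. Treating the low modes after Grimme gives a barrier of 31.3 kcal/mol at ωB97M-V/def2-TZVP//B3LYP-D3(BJ)/def2-SVP in the gas phase, in free energy (low modes after Grimme, 1 atm), above the separated molecules. Passing to the other standard state, the harmonic treatment comes to a barrier of 29.0 kcal/mol at ωB97M-V/def2-TZVP//B3LYP-D3(BJ)/def2-SVP in the gas phase, in free energy (harmonic, 1 M), above the separated molecules. The Grimme treatment stands there at a barrier of 29.4 kcal/mol at ωB97M-V/def2-TZVP//B3LYP-D3(BJ)/def2-SVP in the gas phase, in free energy (low modes after Grimme, 1 M), above the separated molecules.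

So far every count began at the separated molecules. The other zero on our board is the complex of the two partners. From there the calculation gives a barrier of 19.9 kcal/mol at ωB97M-V/def2-TZVP//B3LYP-D3(BJ)/def2-SVP in the gas phase, in electronic energy, above the complex of the two partners. The same zero carries a barrier of 23.5 kcal/mol at ωB97M-V/def2-TZVP//B3LYP-D3(BJ)/def2-SVP in the gas phase, in free energy (low modes after Grimme, 1 atm), above the complex of the two partners.

Where does the step lead? The path ends with a -7.2 kcal/mol reaction energy at ωB97M-V/def2-TZVP//B3LYP-D3(BJ)/def2-SVP in the gas phase, in electronic energy, between the minima at the two ends of the path. The two sides show a -14.8 kcal/mol reaction energy at ωB97M-V/def2-TZVP//B3LYP-D3(BJ)/def2-SVP in the gas phase, in electronic energy, between the separate, relaxed molecules of the two sides. The blind forecast of -14.0 kcal/mol for the reaction energy in electronic energy between the separate, relaxed molecules of the two sides at ωB97M-V/def2-TZVP//B3LYP-D3(BJ)/def2-SVP in the gas phase proved 0.8 kcal/mol too high, which counts as a hit.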